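In `O=[C:4]=[CH:3]F.FC(F)(F)c1cccc([CH:2]=[O:7])c1>>O=[C:4]1[C@H:3](F)[C@H:2](c2cccc(C(F)(F)F)c2)[O:7]1`, one fluorine and one hydrogen sit on C3, next to the ketene carbon C4, and one hydrogen and a benzene ring sit on C2, the aldehyde carbon that carries O7. The step drawn here, read from left to right, is a [2+2] cycloaddition of a ketene with a carbonyl compound to a beta-lactone.

What are the two molecules on the left? One is fluoroketene, a short open chain: a terminal oxygen is double-bonded to C4, and C4 is double-bonded to C3. The other is an aromatic aldehyde, whose benzene ring holds C2 on one ring carbon and a trifluoromethyl group meta to it.

What stands on the right? The two molecules have become one, and that molecule contains a four-membered ring. In this ring, C4 is a carbonyl carbon whose double bond to the outer oxygen lies outside the ring, and O7 is the ring oxygen.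

Which bonds are new on the product side? C3-C2 forms, joining the two carbons that carry the fluorine and the benzene ring. C4-O7 forms as well, joining the ketene carbon to the aldehyde oxygen.

Which double bonds are gone? C3-C4 drops to a single bond, and C2-O7 drops to a single bond.

What does the product gain at its two substituted ring carbons? C3 and C2 are both stereocentres, each drawn with a defined configuration, whereas neither carbon is a stereocentre on the left.

Both levels are run on one set of geometries, from B3LYP-D3(BJ)/def2-SVP; electronic energies in the gas phase are used throughout; by reaction energy is meant the difference between the separate, relaxed molecules of the two sides. For this step the calculation gives a reaction energy of -39.7 kcal/mol at B3LYP-D3(BJ)/def2-SVP and of -33.7 kcal/mol at B3LYP-D3(BJ)/def2-TZVP: the reaction energy shifts by +6.0 kcal/mol. Over 383 counted steps of this class, the shift has its median at +6.3 kcal/mol; +5.4 kcal/mol to +7.4 kcal/mol holds eight of ten; among those counted, this step lies inside that span. For a further step in this class, its reaction energy at B3LYP-D3(BJ)/def2-SVP plus 6.3 kcal/mol stands for the one at B3LYP-D3(BJ)/def2-TZVP; the margin is 1.1 kcal/mol, as far as that span reaches from the median; it is the shift's spread that the margin measures: how near either level comes to the true value is another matter. Applied to this step, the rule turns -39.7 kcal/mol into -33.4 kcal/mol (plus 6.3 kcal/mol), against -33.7 kcal/mol at B3LYP-D3(BJ)/def2-TZVP; the difference, 0.3 kcal/mol, is inside the margin. This step's reaction energy is better taken from ωB97M-V/def2-TZVP, which on the same geometries gives -41.3 kcal/mol.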